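Three bonds are made or broken in `COCC[CH2:9][C:7](=[O:3])[N-:6][N+:4](C)(C)C>>COCC[CH2:9][N:6]=[C:7]=[O:3].C[N:4](C)C`: C9-N6 forms, C9-C7 breaks and N6-N4 breaks. The step drawn here, read from left to right, is a Curtius-type rearrangement of an N-acyl aminimide, the carbon group passing from the acyl carbon to nitrogen as the tertiary amine leaves. In the reactant, C7 carries O3, N6 and the chain attached through C9; N6 bears the formal negative charge, and N4, with its three methyl groups, bears the formal positive charge. In the product, C9 is bonded to N6, C7 is joined to N6 and O3 alone, and C7-N6 rises to a double bond. The amine containing N4 departs as a separate molecule, neutral as drawn, and the methoxy end of the chain stays as it is in both drawings.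

How high does the saddle point between these structures stand above the reactant? And how far does that height depend on the kind of energy quoted for it?

Before any number, the terms need fixing: unless something else is named, an energy here is an electronic energy at ωB97M-V/def2-TZVP on geometries from B3LYP-D3(BJ)/def2-SVP in the gas phase and a barrier is counted from the reactant at its lowest located minimum. The step faces a barrier of 36.6 kcal/mol in electronic energy above the reactant at its lowest located minimum at ωB97M-V/def2-TZVP//B3LYP-D3(BJ)/def2-SVP in the gas phase. This bare electronic figure starts a ladder of kinds of energy, each one a legitimate way of quoting the same saddle point. The first rung brings in zero-point energy, and the saddle point then stands at a barrier of 32.6 kcal/mol in electronic energy with zero-point energy above the reactant at its lowest located minimum at ωB97M-V/def2-TZVP//B3LYP-D3(BJ)/def2-SVP in the gas phase. On the next rung, the enthalpy, the calculation places a barrier of 33.6 kcal/mol in enthalpy above the reactant at its lowest located minimum at ωB97M-V/def2-TZVP//B3LYP-D3(BJ)/def2-SVP in the gas phase between reactant and saddle point.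

The free energy of activation is the difference in Gibbs free energy between the transition state and the reactant, the quantity that enters a rate expression. For the step drawn, the harmonic treatment comes to a barrier of 30.7 kcal/mol in free energy (harmonic, 1 atm) above the reactant at its lowest located minimum at ωB97M-V/def2-TZVP//B3LYP-D3(BJ)/def2-SVP in the gas phase. Treating the low modes by Grimme's scheme yields a barrier of 31.2 kcal/mol in free energy (low modes after Grimme, 1 atm) above the reactant at its lowest located minimum at ωB97M-V/def2-TZVP//B3LYP-D3(BJ)/def2-SVP in the gas phase. The last rung is the standard state. On passing to the molar standard state, the harmonic treatment yields a barrier of 30.7 kcal/mol in free energy (harmonic, 1 M) above the reactant at its lowest located minimum at ωB97M-V/def2-TZVP//B3LYP-D3(BJ)/def2-SVP in the gas phase. The Grimme treatment at that standard state yields a barrier of 31.2 kcal/mol in free energy (low modes after Grimme, 1 M) above the reactant at its lowest located minimum at ωB97M-V/def2-TZVP//B3LYP-D3(BJ)/def2-SVP in the gas phase.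

Where does the path end, relative to the reactant? The path ends with a -22.0 kcal/mol reaction energy in electronic energy between the minima at the two ends of the path at ωB97M-V/def2-TZVP//B3LYP-D3(BJ)/def2-SVP in the gas phase. The step shows a -27.9 kcal/mol reaction energy in electronic energy between the minima at the two ends of the path at B3LYP-D3(BJ)/def2-SVP in the gas phase.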